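`c1ccc(-[n:2]2[n:5][n:9][c:4](-c3ccccn3)[n:3]2)cc1`

Study notes, tetrazole step. The ring is five-membered, with four nitrogens and one carbon. N2 carries a phenyl group. C4 carries a pyridyl group, attached through the ring carbon next to the pyridine nitrogen. N3 sits between N2 and C4, and N5 and N9 fill the other side of the ring.

The reaction as drawn: `c1ccc(-[n:2]2[n:5][n:9][c:4](-c3ccccn3)[n:3]2)cc1>>c1ccc([N-:2][N+:3]#[C:4]c2ccccn2)cc1.[N:5]#[N:9]`.

As drawn, from left to right, this step is a loss of dinitrogen from a 2,5-disubstituted tetrazole to a nitrile imine.

Going by the drawing, C4-N9 and N2-N5 break. On the right of the arrow, N5 and N9 stand as dinitrogen, C4 is triply bonded to N3, N2 bears the formal negative charge and N3 the formal positive one.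

From the structures the forecaster expected that both breaking bonds would need stretching a long way before the gain from free dinitrogen could be felt. It thought the phenyl and pyridyl groups would lower the barrier somewhat by conjugating with the developing dipole. The forecaster concluded that the transition state would be late and would resemble the separating fragments. The forecaster reasoned that N2-N5 would change before C4-N9 because a nitrogen-nitrogen bond should be weaker than a carbon-nitrogen one. It reasoned that stretching N2-N5 would place negative charge on N2 for the phenyl group to stabilise. It thought the pyridyl-bearing C4 would hold on to N9 for longer. The forecaster expected a single concerted path with no intermediate and no second stage.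

Now the calculation. What follows is electronic energy at B3LYP-D3(BJ)/def2-SVP in the gas phase wherever nothing else is named, with each barrier counted from the minimum at the reactant end of the path. Bond orders are Wiberg bond orders in the IAO basis.

The two bonds to watch are C4-N9 and N2-N5: 2% into the stretch of the path in which the bonds change, the electronic energy at B3LYP-D3(BJ)/def2-SVP in the gas phase stands at 11.3 kcal/mol above the minimum at the reactant end of the path; C4-N9 is 1.37 Å long (bond order 1.27), N2-N5 is 1.47 Å long (1.12).

Where does the transition state lie? The transition state lies at 61% of the stretch of the path in which the bonds change.

What do C4-N9 and N2-N5 look like there? 61% into the stretch of the path in which the bonds change, the electronic energy at B3LYP-D3(BJ)/def2-SVP in the gas phase stands at 38.3 kcal/mol above the minimum at the reactant end of the path; C4-N9 is 1.79 Å long (bond order 0.52), N2-N5 is 2.25 Å long (0.27).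

For the climb itself the calculation gives a barrier of 38.3 kcal/mol in electronic energy above the minimum at the reactant end of the path at B3LYP-D3(BJ)/def2-SVP in the gas phase. Beside it stands a barrier of 47.4 kcal/mol in electronic energy above the minimum at the reactant end of the path at ωB97M-V/def2-TZVP//B3LYP-D3(BJ)/def2-SVP in the gas phase. The blind forecast of 41.0 kcal/mol for the barrier in electronic energy above the minimum at the reactant end of the path at B3LYP-D3(BJ)/def2-SVP in the gas phase lies 2.7 kcal/mol over the calculated value.

On where the transition state sits, the blind forecast that the transition state would be late holds: judged by how far the bond changes have come, the transition state is late.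

Do C4-N9 and N2-N5 change together or one after the other? N2-N5 reaches half of its change at 27% of the stretch of the path in which the bonds change, and C4-N9 reaches half of its change at 56% of that stretch. The blind forecast that N2-N5 would change before C4-N9 along the path holds: along the path N2-N5 changes before C4-N9.

The shape of the whole path: the forecast that the path would run in one stage holds: the path has a single stage.

Beyond the transition state, C4-N9 and N2-N5 once more: 98% into the stretch of the path in which the bonds change, the electronic energy at B3LYP-D3(BJ)/def2-SVP in the gas phase stands at 26.3 kcal/mol above the minimum at the reactant end of the path; C4-N9 is 2.40 Å long (bond order 0.08), N2-N5 is 2.52 Å long (0.07).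

One caveat: the point at 98% of that stretch is not the path's end: its energy stands 9.2 kcal/mol above the minimum at the product end of the path. The step has a reaction energy in electronic energy between the minima at the two ends of the path at B3LYP-D3(BJ)/def2-SVP in the gas phase that comes to 17.1 kcal/mol.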